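In the reaction `C[C:3](=[O:4])[C@H:1](c1ccccn1)[SiH:2](C)C>>C/[C:3]([O:4][SiH:2](C)C)=[CH:1]\c1ccccn1`, C1 of the reactant carries one hydrogen, a pyridine ring joined through the ring carbon next to its nitrogen, the dimethylsilyl group at Si2, and the carbonyl carbon C3; C3 bears a methyl group and is double-bonded to O4. The step drawn here, read from left to right, is a 1,3-shift of a silyl group from carbon to oxygen. The reactant is a methyl ketone with a silicon atom on the carbon next to its carbonyl group, and C1 is a stereocentre as drawn. The product is a silyl enol ether. Si2-O4 is the new bond on the product side, and Si2-C1 is gone. C1-C3 rises to a double bond, and C3-O4 drops to a single bond. O4, a terminal carbonyl oxygen in the reactant, stands in the product between C3 and Si2. The neighbours of Si2 in the product are O4, two methyl carbons and one hydrogen. C1 in the product has three neighbours, and the stereocentre is gone. Across the double bond, the methyl group on C3 and the pyridine ring on C1 are drawn cis. The comparison is of electronic energies in the gas phase; the two levels differ in how the energy is computed, not in the structures: the geometries are those of B3LYP-D3(BJ)/def2-SVP; reaction energies are differences between the reactant and the product, each at its lowest located minimum. At M06-2X/def2-TZVP this step's reaction energy is -12.6 kcal/mol; at ωB97M-V/def2-TZVP it is -9.3 kcal/mol; that is a shift of +3.3 kcal/mol. In this class, with 203 steps counted, shifts run from +2.5 kcal/mol to +3.4 kcal/mol in eight cases of ten, with a median of +2.9 kcal/mol; this step is among those counted and lies inside that span. For a further step of this class, its reaction energy at M06-2X/def2-TZVP plus 2.9 kcal/mol stands for the one at ωB97M-V/def2-TZVP; 0.5 kcal/mol is the margin, as far as that span reaches from the median; that margin is on the change of level alone. This step by the rule: -12.6 kcal/mol plus 2.9 kcal/mol comes to -9.7 kcal/mol; the calculation at ωB97M-V/def2-TZVP has -9.3 kcal/mol; the difference, 0.4 kcal/mol, is inside the margin.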